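Which bonds have to be made and which broken in `C1CC1/[C:8](=[CH:9]/[CH:1]=[CH2:5])[CH:6]=[CH2:2]>>C1CC1[C:8]1=[CH:6][CH2:2][CH2:5][CH:1]=[CH:9]1`? One bond forms, C5-C2, and no bond breaks. The other five bonds of the chain change their order and stay in place. C5-C1, C9-C8 and C6-C2 are drawn double in the open chain, and each drops to a single bond. C1-C9 and C8-C6 are drawn single there, and each rises to a double bond.

What does the reactant bring to this? Its six carbons C5, C1, C9, C8, C6 and C2 form an unbranched chain with three double bonds in alternation. C5 and C2 are the two methylene ends, each bonded to one other carbon of the chain. The one substituent is the cyclopropyl group on C8. C9-C8 is drawn with C1 and C6 cis to each other and the cyclopropyl group trans to C1. So C5 and C2 stand at the ends of two arms on one side of that bond.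

What comes out? The new bond C5-C2 joins the two ends of the chain, so the six carbons become a six-membered ring. C5 and C2 are now neighbouring methylene carbons of that ring. The double bonds C1-C9 and C8-C6 are linked through C9-C8, so the product is a conjugated cyclohexadiene. The cyclopropyl group stays on C8, and none of the bonds of its three-membered ring stands among those that change.

What kind of reaction is this? The three pi bonds on the left become two pi bonds and one sigma bond on the right. No group leaves and no hydrogen changes its place. This is the electrocyclic ring closure of a triene.

How high is the barrier to this closure?

Each number in a solvent rests on single points at the gas-phase geometries, in electronic energy at B3LYP-D3(BJ)/def2-SVP, and is set against the gas phase; the barrier is counted from the minimum at the reactant end of the path; up to 0.5 kcal/mol counts as about the same.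

For this closure the calculation finds a barrier of 21.2 kcal/mol in the gas phase.

Acetonitrile lowers the barrier by 0.2 kcal/mol in the conductor-like model and lowers it by 0.8 kcal/mol in SMD: the first counts as about the same as in the gas phase.

Toluene lowers the barrier by 0.1 kcal/mol in the conductor-like model and lowers it by 0.7 kcal/mol in SMD: the first counts as about the same as in the gas phase.

Acetonitrile and toluene leave the barrier about where the other does, 0.1 kcal/mol apart, both in the conductor-like model.

Charges are IAO charges.

The labelled atoms are the six chain carbons as drawn, and at them C5-C2 forms, C1-C9 and C8-C6 rise to double bonds, and C5-C1, C9-C8 and C6-C2 drop to single bonds.

At the transition state the labelled atoms bear about as much charge, signs aside, as at the reactant end of the path. Of every 100 steps computed alike whose labelled atoms bear about as much charge, signs aside, at the transition state, acetonitrile in the conductor-like model lowers the barrier in 48, leaves it about the same in 35 and raises it in 17: this step is one of the 35 with about the same barrier; in SMD acetonitrile lowers this step's barrier.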